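Question: from the structures alone, how high is the barrier of the ring closure `Cl/[CH:5]=[CH:6]/[CH:9]=[CH2:2].CC(=O)/[CH:7]=[CH:3]/Cl>>CC(=O)[C@H:7]1[C@H:5](Cl)[CH:6]=[CH:9][CH2:2][C@@H:3]1Cl`, how long are the two forming bonds at the transition state, and where on the path does that transition state lie?

On seeing the structures, the forecaster thought of a cycloaddition in which a chlorinated diene adds across the double bond of a chlorinated enone. The forecaster reasoned that the diene would supply its occupied pi system and that the enone would accept it. It reasoned that the acetyl group should pull electron density away from C3, so that C3 would be the more electrophilic end of the enone. The forecaster argued that the chlorine on C5 would act as a weak donor and should raise the nucleophilic character mainly at the remote, unsubstituted end C2. The contact of C2 with C3 was therefore expected to be the stronger one, and the bond between them was expected to be the shorter of the two at the transition state. The bond from C5 to C7 would join two substituted carbons, and the forecaster expected it to stay long. For the barrier, the forecaster judged the diene to be only an average one, and it thought that the chlorine on the enone would dampen its reactivity. With one bond expected short and the other expected long, the forecaster concluded that the transition state would be central.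

Now the drawn structures. As to names, partner A is `[CH2:2]=[CH:9]/[CH:6]=[CH:5]/Cl`, which bears C2, C5, C6 and C9, and partner B is `CC(=O)/[CH:7]=[CH:3]/Cl`, which bears C3 and C7. C2-C3 forms and C5-C7 forms, and a six-membered carbon ring results. The reacting atoms form a ring of six atoms at the transition state, in the exo arrangement, with the acetyl carbonyl group s-cis to the reacting double bond C3-C7.

The geometry comes before the energies. The optimised saddle point has C2-C3 at 2.07 Å at the transition state. The forecast of 2.15 Å for C2-C3 is 0.08 Å longer than the calculated value and counts as a hit. The other new bond appears there as C5-C7 at 2.46 Å. On this second distance: the forecast of 2.50 Å for C5-C7 is 0.04 Å longer than the calculated value and counts as a hit.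

An energy needs a convention: the level is PBE0-D3(BJ)/def2-SVP//B3LYP-D3(BJ)/def2-SVP in the gas phase and the energies are given in electronic energy, unless something else is named; a barrier is counted from the separated molecules. The climb can be split into parts: the 18.4 kcal/mol of electronic energy to distort partner A, the 12.9 kcal/mol of electronic energy to distort partner B and the electronic interaction energy of -21.8 kcal/mol between them add up to the barrier of 9.5 kcal/mol in electronic energy above the separated molecules at B3LYP-D3(BJ)/def2-SVP in the gas phase. Next to this the calculation gives a barrier of 8.0 kcal/mol in electronic energy above the separated molecules at PBE0-D3(BJ)/def2-SVP//B3LYP-D3(BJ)/def2-SVP in the gas phase. The blind forecast of 16.5 kcal/mol for the barrier in electronic energy above the separated molecules at PBE0-D3(BJ)/def2-SVP//B3LYP-D3(BJ)/def2-SVP in the gas phase lies 8.5 kcal/mol over the calculated value.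

What remains is the place of the transition state on the path, and this is read from bond orders; by bond order is meant the Wiberg bond order in the IAO basis, by charge the IAO charge, at B3LYP-D3(BJ)/def2-SVP. Bond by bond, C2-C3 has covered 44% of the way to its product bond order at the transition state, and C5-C7 has covered 26% of the way to its product bond order. For the pair, the two forming bonds have made 35% of their change in bond order on average. As for the position, the blind forecast that the transition state would be central does not hold: the transition state is early. With the geometries unchanged, a better level, ωB97M-V/def2-TZVP, gives this step a barrier of 17.1 kcal/mol.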